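`CC(C)(C)C(=O)[CH:4]=[CH2:7].FC(F)(F)[C:6](=[O:5])[O:1][OH:9]`

C4 in `CC(C)(C)C(=O)[CH:4]=[CH2:7]` carries a carbonyl group, and that carbonyl carbon bears a tert-butyl group. C7, at the other end of the double bond, is a bare methylene end. In `FC(F)(F)[C:6](=[O:5])[O:1][OH:9]` the trifluoromethyl group sits on C6, which also holds O5 and O1, and the chain runs on through O1 to O9, which bears H9.

The step as drawn is `CC(C)(C)C(=O)[CH:4]=[CH2:7].FC(F)(F)[C:6](=[O:5])[O:1][OH:9]>>CC(C)(C)C(=O)[C@@H:4]1[CH2:7][O:9]1.FC(F)(F)[C:6]([OH:5])=[O:1]`. The step drawn here, read from left to right, is an epoxidation of an alkene by a peracid (the Prilezhaev reaction).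

What has to change? C7-O9 and C4-O9 form, and O9 ends up in a ring with C4 and C7. O9-O1 breaks. O9-H9 breaks and H9-O5 forms, which moves H9 over to O5. C7-C4 drops to a single bond, C6-O5 drops to a single bond, and O1-C6 rises to a double bond.

How high is the barrier to all this, and is it one number or several? Here the level is ωB97M-V/def2-TZVP//B3LYP-D3(BJ)/def2-SVP in the gas phase, energies are told in electronic energy and a barrier is measured from the separated molecules, save where something else is named. For this saddle point the calculation places a barrier of 21.0 kcal/mol at ωB97M-V/def2-TZVP//B3LYP-D3(BJ)/def2-SVP in the gas phase, in electronic energy, above the separated molecules.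

What happens to that figure as the kind of energy changes? With the vibrational zero point included, the step has a barrier of 21.2 kcal/mol at ωB97M-V/def2-TZVP//B3LYP-D3(BJ)/def2-SVP in the gas phase, in electronic energy with zero-point energy, above the separated molecules. Enthalpy is next, with a barrier of 21.0 kcal/mol at ωB97M-V/def2-TZVP//B3LYP-D3(BJ)/def2-SVP in the gas phase, in enthalpy, above the separated molecules. Free energy comes after it, and the computed value is a barrier of 33.4 kcal/mol at ωB97M-V/def2-TZVP//B3LYP-D3(BJ)/def2-SVP in the gas phase, in free energy (harmonic, 1 atm), above the separated molecules. The treatment of the low modes gives a further figure, a barrier of 34.9 kcal/mol at ωB97M-V/def2-TZVP//B3LYP-D3(BJ)/def2-SVP in the gas phase, in free energy (low modes after Grimme, 1 atm), above the separated molecules.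

Does the standard state matter too? The standard state of a free energy is the reference concentration at which every dissolved species is counted, the counterpart of the reference pressure of a gas. On that footing the step has a barrier of 31.5 kcal/mol at ωB97M-V/def2-TZVP//B3LYP-D3(BJ)/def2-SVP in the gas phase, in free energy (harmonic, 1 M), above the separated molecules. The other treatment of the low modes brings a barrier of 33.0 kcal/mol at ωB97M-V/def2-TZVP//B3LYP-D3(BJ)/def2-SVP in the gas phase, in free energy (low modes after Grimme, 1 M), above the separated molecules.

From where is the climb counted? The two molecules can also start from the complex they form at the reactant end of the path. From that zero the calculation has a barrier of 31.3 kcal/mol at ωB97M-V/def2-TZVP//B3LYP-D3(BJ)/def2-SVP in the gas phase, in electronic energy, above the complex of the two partners. In free energy the same zero carries a barrier of 31.0 kcal/mol at ωB97M-V/def2-TZVP//B3LYP-D3(BJ)/def2-SVP in the gas phase, in free energy (harmonic, 1 M), above the complex of the two partners.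

How far apart do the two zeros lie? Counted from the complex of the two partners the barrier in electronic energy at B3LYP-D3(BJ)/def2-SVP in the gas phase is 16.3 kcal/mol higher than counted from the separated molecules. The depth of the complex is no sharp number here: in a double-zeta basis close partners borrow each other's basis functions, and that lowers both the complex and the transition state by a few kcal/mol against the separated molecules.

Where does the step lead? The path ends with a -51.8 kcal/mol reaction energy at ωB97M-V/def2-TZVP//B3LYP-D3(BJ)/def2-SVP in the gas phase, in electronic energy, between the minima at the two ends of the path. The geometry level gives a -48.3 kcal/mol reaction energy at B3LYP-D3(BJ)/def2-SVP in the gas phase, in electronic energy, between the minima at the two ends of the path.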